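`Cl/[CH:2]=[CH:6]/[CH:4]=[CH2:8].N#C/[CH:1]=[CH:5]/C#N>>N#C[C@H:1]1[CH2:8][CH:4]=[CH:6][C@@H:2](Cl)[C@@H:5]1C#N`

`C/[CH:2]=[CH:6]/[CH:4]=[CH2:8].N#C/[CH:1]=[CH:5]/C#N>>C[C@H:2]1[CH:6]=[CH:4][CH2:8][C@@H:1](C#N)[C@@H:5]1C#N`

The two reactions shown share their class: either one, taken from left to right as drawn, is a Diels-Alder reaction.

A single group distinguishes the two: C2 bears a chlorine atom in the chloro member and a methyl group in the methyl member. On the left-hand side of each reaction stand two open-chain molecules. One is a chain of four carbons, running C2, C6, C4, C8, with double bonds at C2-C6 and C4-C8 and the changed group on its end carbon C2. The other is the alkene C1-C5, with one cyano group on C1 and one on C5. On the right-hand side of each reaction stands one molecule, a six-membered carbon ring in which the atoms run C1, C8, C4, C6, C2, C5. Two bonds form between the left-hand molecules, C8-C1 and C2-C5. C8-C4, C6-C2 and C1-C5 each drop to a single bond, and C4-C6 rises to a double bond. The changed group sits directly on an atom whose bonds change, on both sides of both reactions. On the left-hand side, C2 carries the double bond to C6. On the right-hand side, C2 is a ring carbon with single bonds to C6 and C5, next to the cyano-bearing C5 and one atom away from the new double bond C4-C6.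

Two reaction energies within 1.0 kcal/mol of each other are too close to call; otherwise the more negative one is named as the lower; the same structures, those optimised at B3LYP-D3(BJ)/def2-SVP, are used at both levels; one definition serves both members: right-hand side less left-hand side, taken between the separate, relaxed molecules of the two sides; only the level changes; the reaction energies stay electronic and in the gas phase.

At B3LYP-D3(BJ)/def2-SVP, -41.7 kcal/mol is computed as the reaction energy of the chloro member, -42.6 kcal/mol as that of the methyl member: a difference of 0.9 kcal/mol, too close to call.

At B3LYP-D3(BJ)/def2-TZVP the chloro member shows a reaction energy of -35.1 kcal/mol, the methyl member one of -36.4 kcal/mol: a difference of 1.3 kcal/mol, and the methyl member lies lower.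

On paper, the methyl member's reaction forwards and the chloro member's backwards add up to an exchange, whose energy is the methyl member's reaction energy less the chloro member's.

On going from B3LYP-D3(BJ)/def2-SVP to B3LYP-D3(BJ)/def2-TZVP the reaction energy of the chloro member shifts by +6.6 kcal/mol, the one of the methyl member by +6.2 kcal/mol: the difference goes from -0.9 kcal/mol to -1.3 kcal/mol, a change of 0.4 kcal/mol.

The count for this class covers 3,580 pairs built from 3,825 reactions: 0.4 kcal/mol is the median size of a difference's change, 7.7 kcal/mol that of a reaction energy's shift; in eight pairs out of ten the change is 0.9 kcal/mol or less; ranking is possible at B3LYP-D3(BJ)/def2-SVP for 2,304 pairs: at B3LYP-D3(BJ)/def2-TZVP the ranking comes out the same in 2,049, opposite in 27, too close to call in 228; this pair is one of the pairs counted for the class.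

For one more pair from the class, estimate the difference at B3LYP-D3(BJ)/def2-TZVP by the one at B3LYP-D3(BJ)/def2-SVP; eight times out of ten the two lie within 0.9 kcal/mol; in 2,049 of the 2,304 ranked pairs the lower member stays the same; single reaction energies are shifted at least twice as much, 7.7 kcal/mol against 0.4 kcal/mol in the median; the counts compare one setting with the other and give no verdict on either level.

The rule, applied to this pair, misses by 0.4 kcal/mol, within the 0.9 kcal/mol allowed; and a ranking is possible at B3LYP-D3(BJ)/def2-TZVP (the methyl member lower) but not at B3LYP-D3(BJ)/def2-SVP.

How often such an estimate holds was counted on some computed cases of the class; for further cases it may hold less often.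

With the geometries unchanged, a better level, ωB97M-V/def2-TZVP, gives reaction energies of -45.6 kcal/mol for the chloro member and -47.2 kcal/mol for the methyl member.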